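Start with what the forecaster could see: the two reacting molecules, the product and the bonds that change. What could it not see? Any number from the calculation, be it an energy, a length or a bond order. Here is what it had in front of it: `Clc1ccccc1[C:3]#[N+:6][O-:9].C[C:7]#[C:8]CO>>C[c:7]1[c:3](-c2ccccc2Cl)[n:6][o:9][c:8]1CO`.

The step drawn here, read from left to right, is a 1,3-dipolar cycloaddition of a nitrile oxide to an alkyne. Here partner A is `[O-:9][N+:6]#[C:3]c1ccccc1Cl`, which bears C3, N6 and O9, and partner B is `C[C:7]#[C:8]CO`, which bears C7 and C8. Read the labels with me. C3 carries the aryl ring with its ortho chlorine, C7 carries a methyl group and C8 a hydroxymethyl group. Two bonds form, C3-C7 and O9-C8, and they close a ring of five atoms, drawn in the product as C3, N6, O9, C8 and C7.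

What would you reason from that alone? The forecaster reasoned that nothing would break in this step. Such a step should be strongly exothermic, and its transition state should come early, with long forming bonds and the reactants only slightly bent.

How high a barrier? The forecaster argued that the ortho chlorine should raise it above that of the simplest parent cycloadditions, and the methyl and hydroxymethyl groups on the alkyne should do the same. It reasoned that the distortion of the partners should stay small at an early transition state, so the barrier should stay modest.

And the two new bonds? The forecaster expected the dipole carbon C3 to be the better-matched orbital partner, with the terminal oxygen O9 lagging. The hydroxymethyl group on C8 and the polarization of the alkyne should reinforce this. C3-C7 should therefore be the shorter forming distance and O9-C8 should be the longer one, and both should remain distant from their final lengths.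

Now to the calculation, and to the transition state itself. The optimised structure has a single imaginary frequency of 425i cm-1. Along the path the bonds change in one stage.

What about C3-C7? The saddle point places the atoms at a C3-C7 distance of 2.20 Å at the transition state, and the forecast of 2.20 Å for C3-C7 proved exactly right, which counts as a hit. On O9-C8, the same structure shows an O9-C8 distance of 2.38 Å. The forecast of 2.40 Å for O9-C8 proved 0.02 Å too long, which counts as a hit. The finished ring carries a C3-C7 distance of 1.44 Å at the product end of the path and an O9-C8 distance of 1.35 Å.

Bond orders come next: by bond order is meant the Wiberg bond order in the IAO basis, by charge the IAO charge, at B3LYP-D3(BJ)/def2-SVP. Here the bond order of C3-C7 at the transition state, 0.28, is larger than that of O9-C8, 0.18. How far have the forming bonds come? C3-C7 has covered 23% of the way to its product bond order at the transition state, and O9-C8 has covered 16% of the way to its product bond order. On average the two forming bonds stand at 20% of their change in bond order, with a synchronicity of 0.84 at the transition state. Among the bonds already present, the saddle point shows an N6-O9 bond order of 1.38 at the transition state, a C3-N6 bond order of 2.09 and a C7-C8 bond order of 2.51.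

Now the look of the transition state as a whole. The blind forecast that the transition state would be early holds: the saddle point is early.

Let us turn to the energies. The level is ωB97M-V/def2-TZVP//B3LYP-D3(BJ)/def2-SVP in the gas phase, the energies are given in electronic energy and a barrier is counted from the separated molecules, unless something else is named. Take the frontier orbitals of the two partners: the gap from the HOMO of partner B to the LUMO of partner A at B3LYP-D3(BJ)/def2-SVP, 5.2 eV, is smaller than the gap from the HOMO of partner A to the LUMO of partner B at B3LYP-D3(BJ)/def2-SVP, 7.3 eV. Bending the partners comes at a cost: the electronic distortion energy of partner A at B3LYP-D3(BJ)/def2-SVP in the gas phase, 20.2 kcal/mol, is larger than that of partner B, 8.6 kcal/mol. Against that stands an electronic interaction energy of -21.0 kcal/mol between the two distorted partners at the transition state at B3LYP-D3(BJ)/def2-SVP in the gas phase. The step as a whole comes to a reaction energy of -82.4 kcal/mol between the separate, relaxed molecules of the two sides, in electronic energy at ωB97M-V/def2-TZVP//B3LYP-D3(BJ)/def2-SVP in the gas phase.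

How high is the climb, then? One answer is a barrier that comes to 7.9 kcal/mol above the separated molecules, in electronic energy at B3LYP-D3(BJ)/def2-SVP in the gas phase. The second answer is a barrier that comes to 13.1 kcal/mol above the separated molecules, in electronic energy at ωB97M-V/def2-TZVP//B3LYP-D3(BJ)/def2-SVP in the gas phase. The blind forecast of 14.0 kcal/mol for the barrier in electronic energy above the separated molecules at ωB97M-V/def2-TZVP//B3LYP-D3(BJ)/def2-SVP in the gas phase proved 0.9 kcal/mol too high, which counts as a hit.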